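Student: What changes, bond by bond, in this reaction: `O=[S:1]1(=O)[CH2:6][C:9](c2ccco2)=[CH:8][C@H:3]1c1ccccc1>>O=[S:1]=O.c1ccc(/[CH:3]=[CH:8]/[C:9](c2ccco2)=[CH2:6])cc1`?

Tutor: Start with the groups drawn on the atoms around S1. S1 carries two doubly bonded oxygens and is joined to two carbons, C6 and C3. C6 has two hydrogens and no other substituent, and its neighbour C9 bears a furan ring, attached through the furan carbon next to the furan oxygen. C3 has one hydrogen and a phenyl group and is the stereocentre of the reactant, `O=[S:1]1(=O)[CH2:6][C:9](c2ccco2)=[CH:8][C@H:3]1c1ccccc1`; its neighbour C8 has one hydrogen. As drawn, from left to right, this step is a cheletropic loss of sulfur dioxide from a 3-sulfolene to a diene.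

The reactant is a five-membered ring of S1, C6, C9, C8 and C3, with a double bond between C9 and C8. Two bonds break: C6-S1 and C3-S1. S1 leaves with its two oxygens as `O=S=O`. On the carbon side, C6-C9 rises to a double bond. C8-C3 rises to a double bond as well. C9-C8 drops to a single bond. The diene `[CH2:6]=[C:9](/[CH:8]=[CH:3]/c1ccccc1)c1ccco1` is the open chain C6, C9, C8, C3, with C6 at one end. Its C8-C3 double bond is drawn trans, with the phenyl group on C3 opposite C9, and the stereocentre at C3 is gone.

As its zero a barrier has the reactant at its lowest located minimum; no structure was relaxed in a solvent model: each such model acts on the gas-phase geometries as they are; barriers are told in electronic energy, at B3LYP-D3(BJ)/def2-SVP. For this step the calculation gives a barrier of 15.9 kcal/mol in the gas phase and of 15.7 kcal/mol in a conductor-like polarizable continuum model of toluene: a change of -0.2 kcal/mol. Across the 494 steps counted in this class, this change of medium moves the barrier by +0.7 kcal/mol in the median; +0.1 kcal/mol to +1.2 kcal/mol covers eight of ten steps; this step, itself counted, lies below that span. With a further step of the class in view, the barrier in the conductor-like model of toluene is estimated as the one in the gas phase plus 0.7 kcal/mol; the margin on that is 0.6 kcal/mol (so far does the span reach from its median); that margin is on the change of medium alone; the margin of this class is larger than half of its median shift (0.6 kcal/mol against 0.7 kcal/mol): in eight of ten counted steps the barrier shifts the same way, by +0.1 kcal/mol at one end and +1.2 kcal/mol at the other. Worked through for this step, 15.9 kcal/mol plus 0.7 kcal/mol equals 16.6 kcal/mol, beside 15.7 kcal/mol computed in the conductor-like model of toluene, a distance of 0.9 kcal/mol, outside the margin; without the 0.7 kcal/mol of the rule the gap is 0.2 kcal/mol, the smaller of the two: here the 0.7 kcal/mol takes the estimate further off. With the geometries unchanged, a better level, ωB97M-V/def2-TZVP, gives this step a gas-phase barrier of 30.0 kcal/mol.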